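`C[C:6](=[O:3])[C@H:1](C#N)[CH3:5]`

How does the methyl group C5 get from the carbon C1 over to the oxygen O3 in this ketone, and how high is the climb?

Start with the drawing: `C[C:6](=[O:3])[C@H:1](C#N)[CH3:5]>>C/[C:6]([O:3][CH3:5])=[CH:1]\C#N`. On the left, C1 carries the cyano group, the methyl group C5 and a hydrogen. Right next to C1 stands the carbonyl carbon C6, which bears O3 and a second methyl group. On the right, C5 is bonded to O3, while C1 keeps its cyano group and its hydrogen. C5-O3 forms and C5-C1 breaks. C1-C6 rises to a double bond, and C6-O3 drops to a single bond.

Before any calculation, consider what a forecaster expected from these structures. The forecaster reasoned that the methyl group would have to bridge C1 and O3 in a tight four-membered transition state. It reasoned that this forbidden kind of alkyl shift should carry a barrier well above those of typical thermal rearrangements. The forecaster judged the help from the cyano group and from the methyl group on C6 to be small against that cost. The forecaster argued that the methyl group would have to lift off before oxygen could capture it, so C5-C1 should change before C5-O3. It judged the transition state late because the bond breaking and the changes at C1 would be mostly complete before the methyl group settled on oxygen. The forecaster concluded that the path would run in one stage over a single saddle.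

Now follow the path itself. Energies are given in electronic energy at B3LYP-D3(BJ)/def2-SVP in the gas phase, unless something else is named, and a barrier is counted from the minimum at the reactant end of the path. Alongside that, bond orders are Wiberg bond orders in the IAO basis. Take the distances from C5 to O3 and to C1: at 25% of the stretch of the path in which the bonds change the electronic energy at B3LYP-D3(BJ)/def2-SVP in the gas phase is 61.3 kcal/mol above the minimum at the reactant end of the path, with C5-O3 at 2.38 Å (bond order 0.05), C5-C1 at 2.19 Å (0.81).

Where does the transition state lie? The transition state comes at 60% of the stretch of the path in which the bonds change. The blind forecast that the transition state would be late does not hold: the two forming and breaking bonds have made 52% of their change in bond order at the transition state, on average: by that measure (under 40% early, over 60% late) it is central; where it lies on the way, in per cent of the stretch, is another measure. On the sequence of the two bonds, the blind forecast that C5-C1 would change before C5-O3 along the path has the numbers leaning in its favour: the bond orders put C5-C1 ahead, though not by enough on every measure for a firm call. For the overall course, the forecast that the path would run in one stage holds: the path runs in one stage.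

How high is the climb? The calculation offers a barrier in electronic energy above the minimum at the reactant end of the path at ωB97M-V/def2-TZVP//B3LYP-D3(BJ)/def2-SVP in the gas phase that comes to 90.8 kcal/mol. Next comes a barrier in electronic energy above the minimum at the reactant end of the path at B3LYP-D3(BJ)/def2-SVP in the gas phase that comes to 84.3 kcal/mol. The blind forecast of 62.0 kcal/mol for the barrier in electronic energy above the minimum at the reactant end of the path at B3LYP-D3(BJ)/def2-SVP in the gas phase lies 22.3 kcal/mol under the calculated value.

Turn again to the distances from C5: at 77% of the stretch of the path in which the bonds change the electronic energy at B3LYP-D3(BJ)/def2-SVP in the gas phase is 74.8 kcal/mol above the minimum at the reactant end of the path, with C5-O3 at 1.96 Å (bond order 0.73), C5-C1 at 2.54 Å (0.06). At 77% of that stretch the path is not yet at its end: the energy there lies 62.1 kcal/mol above the minimum at the product end of the path. The whole step has a reaction energy in electronic energy between the minima at the two ends of the path at B3LYP-D3(BJ)/def2-SVP in the gas phase that comes to 12.7 kcal/mol.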